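On seeing the structures, the forecaster pictured a double hydrogen transfer in a single motion. It reasoned that the two migrating hydrogens are oppositely polarised, and it thought that this would let both new bonds form without an ionic intermediate. The forecaster judged the aldehyde to be a good acceptor for the hydrogen coming from boron. The difluoromethyl group was expected to act only inductively through the chain, and the forecaster argued that it should make the carbonyl carbon somewhat more electrophilic and the oxygen somewhat less basic. The barrier was therefore expected to be of the kind that heat can overcome, and the forecaster assumed that it would stay below that of a ketone. For the geometry, the forecaster reasoned that the hydrogen on nitrogen would still sit closer to nitrogen than to oxygen at the saddle point. The transition state as a whole was expected to be central.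

The drawn structures fix the bookkeeping. The reaction is `[BH3-:1][NH3+:7].FC(F)C[CH:5]=[O:9]>>[BH2:1][NH2:7].FC(F)C[CH2:5][OH:9]`, and partner A is `[BH3-:1][NH3+:7]`, which bears B1, H7, H1 and N7, and partner B is `[O:9]=[CH:5]CC(F)F`, which bears C5 and O9. H1 leaves boron as B1-H1 breaks and reaches the carbonyl carbon as H1-C5 forms. H7 leaves nitrogen as H7-N7 breaks and reaches the oxygen as H7-O9 forms. The C5-O9 bond drops to a single bond in the alcohol `OCCC(F)F`, and `BN` remains.

The geometry comes before any energy. In the calculation the path runs in one stage, and the saddle point has a single imaginary frequency of 650i cm-1. The proton's old bond begins with H7-N7 measuring 1.03 Å at the reactant end of the path, and the optimised saddle point has H7-N7 measuring 1.13 Å at the transition state. On this length, the forecast of 1.15 Å for H7-N7 is 0.02 Å longer than the calculated value and counts as a hit. The bond that the same hydrogen is making to oxygen appears with H7-O9 measuring 1.39 Å, against H7-O9 measuring 0.97 Å at the product end of the path. The blind forecast of 1.40 Å for H7-O9 at the transition state is 0.01 Å longer than the calculated value and counts as a hit. On the other side of the transfer the calculation finds B1-H1 measuring 1.35 Å and H1-C5 measuring 1.42 Å.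

Lengths alone do not say how much bonding has changed hands. For that question, bond orders are Wiberg bond orders in the IAO basis and charges are IAO charges, at B3LYP-D3(BJ)/def2-SVP. For the hydrogen moving from boron to carbon, B1-H1 has made 44% of its change in bond order at the transition state, and H1-C5 has made 41% of its change in bond order. For the hydrogen moving from nitrogen to oxygen, H7-N7 has made 27% of its change in bond order, and H7-O9 has made 28% of its change in bond order. The computed bond orders also say that at the transition state, B1-H1 is further along than H7-N7, while along the path H7-O9 and H7-N7 change together. The measure of evenness among these changes is a synchronicity of 0.86 at the transition state. Charge moves between the molecules as well: partner A has given up 0.26 e of charge at the transition state. Over the whole set, on average the four forming and breaking bonds stand at 35% of their change in bond order at the transition state. As to where the saddle point lies on the way, the blind forecast that the transition state would be central does not hold: the transition state is early.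

The energy remains. As a convention, what follows is free energy (low modes after Grimme, 1 M) at ωB97M-V/def2-TZVP on geometries from B3LYP-D3(BJ)/def2-SVP in the gas phase wherever nothing else is named, with each barrier counted from the complex of the two partners. The step ends with a reaction energy of -18.2 kcal/mol in free energy (low modes after Grimme, 1 M) between the minima at the two ends of the path at ωB97M-V/def2-TZVP//B3LYP-D3(BJ)/def2-SVP in the gas phase. The height of the climb depends on the functional applied to the same geometries: the barrier in free energy (low modes after Grimme, 1 M) above the complex of the two partners in the gas phase, always with the saddle point and the minima on both sides as optimised at B3LYP-D3(BJ)/def2-SVP, comes to 9.5 kcal/mol at B3LYP-D3(BJ)/def2-SVP, 11.5 kcal/mol at B3LYP-D3(BJ)/6-31G(d), 11.1 kcal/mol at M06-2X/6-311+G(d,p), 11.4 kcal/mol at ωB97X-D/def2-SVP and 13.0 kcal/mol at ωB97M-V/def2-TZVP. Concerning that final value, the blind forecast of 21.0 kcal/mol for the barrier in free energy (low modes after Grimme, 1 M) above the complex of the two partners at ωB97M-V/def2-TZVP//B3LYP-D3(BJ)/def2-SVP in the gas phase lies 8.0 kcal/mol over the calculated value.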